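For the step `Clc1ccccc1[C:6]1([C:2](=[O:7])[N-:1][Cl:4])CC1>>Clc1ccccc1[C:6]1([N:1]=[C:2]=[O:7])CC1.[Cl-:4]`, which bonds change, how far has each come at the transition state, and how high is the barrier?

C6-N1 has to form, and C6-C2 and N1-Cl4 have to break. The step drawn here, read from left to right, is a Hofmann rearrangement of an N-haloamide anion to an isocyanate and a halide ion. The anion holds a three-membered carbon ring and a chlorinated benzene ring. The ring carbon C6 carries the aryl group and the carbonyl carbon C2. N1 stands between C2 and Cl4 and bears the formal negative charge. C2-N1 rises to a double bond in the drawn product, where N1 is attached to C6 and Cl4 is gone as chloride. So C6 changes partner, from C2 to the neighbouring N1, and N1 parts with Cl4.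

Two questions are open. Does Cl4 leave N1 first, giving a separate intermediate, or does the whole change run through a single saddle point? And which of the bonds at N1 and C6 has moved furthest when the top is reached?

Along the path the bonds change in one stage. The saddle point, which has a single imaginary frequency of 421i cm-1, shows C6-N1 at 2.06 Å and C6-C2 at 1.68 Å and N1-Cl4 at 2.42 Å at the transition state. The two breaking bonds start from C6-C2 measuring 1.54 Å at the reactant end of the path and N1-Cl4 measuring 1.80 Å, and the path closes with C6-N1 measuring 1.43 Å at the product end of the path.

How far has each bond come? By bond order is meant the Wiberg bond order in the IAO basis, by charge the IAO charge. N1-Cl4 has made 64% of its change in bond order at the transition state; C6-N1 has made 26% of its change in bond order; C6-C2 has made 34% of its change in bond order. Along the path C6-N1 lags behind N1-Cl4, and along the path C6-C2 lags behind N1-Cl4. On average the three forming and breaking bonds stand at 41% of their change in bond order at the transition state, and the saddle point is central.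

Where does the negative charge sit on the way to the top? The chlorine goes from Cl4 with a charge of -0.13 e at the reactant end of the path to Cl4 with a charge of -0.71 e at the transition state. For the nitrogen the pair is N1 with a charge of -0.54 e at the reactant end of the path and N1 with a charge of -0.33 e at the transition state.

How high is the climb to this saddle point, and where does the step end? Unless something else is named, an energy here is a free energy (harmonic, 1 M) at B3LYP-D3(BJ)/ma-def2-SVP (with p functions on hydrogen) in a conductor-like polarizable continuum model of water and a barrier is counted from the minimum at the reactant end of the path; the geometries were optimised in that medium too. In the calculation, one set of structures, the saddle point and the minima on both sides as optimised at B3LYP-D3(BJ)/ma-def2-SVP (with p functions on hydrogen), gives a barrier in free energy (harmonic, 1 M) above the minimum at the reactant end of the path in a conductor-like polarizable continuum model of water of 12.0 kcal/mol at B3LYP-D3(BJ)/ma-def2-SVP (with p functions on hydrogen), 20.3 kcal/mol at M06-2X/def2-TZVP, 17.5 kcal/mol at PBE0-D3(BJ)/def2-TZVP and 20.0 kcal/mol at ωB97M-V/def2-TZVP. The step closes with a -47.8 kcal/mol reaction energy in free energy (harmonic, 1 M) between the minima at the two ends of the path at B3LYP-D3(BJ)/ma-def2-SVP (with p functions on hydrogen) in a conductor-like polarizable continuum model of water. B3LYP-D3(BJ)/ma-def2-SVP puts this step's reaction energy too low: on the same geometries ωB97M-V/def2-TZVP gives -39.2 kcal/mol in free energy.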